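What comes to mind at the sight of `C=[C:2]([O:9]O)[NH:4][C:7](=O)O>>O=[C:7](O)[O:9]O.C=[C:2]=[NH:4]`? The forecaster thought of a four-center exchange.

What can be read off the structures? C2 carries a methylene end, the oxygen O9 of a hydroperoxy group, and N4. N4 links C2 to C7, and C7 holds a carbonyl oxygen and a hydroxyl group. C7-O9 forms, while N4-C7 breaks and C2-O9 breaks. N4-C2 rises to a double bond. The products are `C=[C:2]=[NH:4]` and `O=[C:7](O)[O:9]O`. The reacting atoms C2, O9, C7 and N4 form a ring of four atoms at the transition state.

What should such a step cost? The forecaster reasoned that four-center exchanges are costly by nature because the orbitals cannot align well. It argued that the products would be less stable than the reactant. The cumulated fragment should be a high-energy one, and the lone pair on N4 would lose its conjugation with the carbonyl on C7. The forecaster concluded that both costs would go into the barrier.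

Where along the path should the saddle point lie? The forecaster reasoned that products less stable than the reactant should shift the transition state toward the product side. It concluded that the transition state would be late.

How should the two bonds at C7 look there? The forecaster reasoned that the carbonyl on C7 would help. O9 should approach C7 in an addition-like way as N4 departs. C7-O9 would then be fairly short at the saddle point, and N4-C7 should be clearly stretched.

How high is the climb in the calculation? Unless something else is named, an energy here is an electronic energy at ωB97M-V/def2-TZVP on geometries from B3LYP-D3(BJ)/def2-SVP in the gas phase, and a barrier is counted from the minimum at the reactant end of the path. The step comes with a reaction energy of 11.2 kcal/mol in electronic energy between the minima at the two ends of the path at ωB97M-V/def2-TZVP//B3LYP-D3(BJ)/def2-SVP in the gas phase. On the geometries optimised at B3LYP-D3(BJ)/def2-SVP, the saddle point's and those of the minima on both sides, the barrier in electronic energy above the minimum at the reactant end of the path in the gas phase comes to 67.0 kcal/mol at B3LYP-D3(BJ)/def2-SVP, 68.5 kcal/mol at M06-2X/def2-TZVP and 65.8 kcal/mol at ωB97M-V/def2-TZVP. The blind forecast of 42.0 kcal/mol for the barrier in electronic energy above the minimum at the reactant end of the path at ωB97M-V/def2-TZVP//B3LYP-D3(BJ)/def2-SVP in the gas phase lies 23.8 kcal/mol under the calculated value.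

What does the new bond measure? The optimised structure has C7-O9 measuring 1.37 Å at the product end of the path and C7-O9 measuring 1.66 Å at the transition state. The forecast of 1.80 Å for C7-O9 is 0.14 Å longer than the calculated value and counts as a hit.

And the bond leaving N4? The calculation takes it from N4-C7 measuring 1.38 Å at the reactant end of the path to N4-C7 measuring 1.74 Å at the transition state. The forecast of 1.80 Å for N4-C7 is 0.06 Å longer than the calculated value and counts as a hit.

What of the bond at C2? Its stretch runs from C2-O9 measuring 1.35 Å at the reactant end of the path to C2-O9 measuring 1.98 Å at the transition state.

What do the electrons say about these bonds? The bond orders are of Wiberg's kind, in the IAO basis and the charges are IAO charges, at B3LYP-D3(BJ)/def2-SVP. The saddle point has a C7-O9 bond order of 0.58 at the transition state and an N4-C7 bond order of 0.52. Beside these stand a C2-O9 bond order of 0.30 and an N4-C2 bond order of 1.60.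

What happens to the charges on the two atoms of the new bond? The oxygen has a charge of -0.18 e on O9 at the reactant end of the path and a charge of -0.26 e on O9 at the transition state. Its carbon partner has a charge of 0.59 e on C7 at the reactant end of the path and a charge of 0.63 e on C7 at the transition state.

Does an intermediate interrupt the path? The path runs in one stage, with a synchronicity of 0.91 at the transition state.

How far has each bond travelled at the saddle point? C7-O9 stands at 57% of its change in bond order at the transition state, and N4-C7 stands at 54% of its change in bond order. C7-O9 and N4-C7 are about equally far along at the transition state. C2-O9 stands at 72% of its change in bond order at the transition state. At the transition state, C2-O9 is further along than C7-O9. At the transition state, C2-O9 is further along than N4-C7. On average the three forming and breaking bonds stand at 61% of their change in bond order at the transition state. The blind forecast that the transition state would be late holds: this is a late transition state.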